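Let us start from the bonds. In `C[CH2:4][CH2:6][C:7](=[O:9])[C:2](N)=O` three bonds have to break, C2-C7, C4-H4 and C6-C7, and one new bond, C2-H4, has to form. What comes out is `[C-]#[O+]`, `C=CC` and `NC=O`.

Now we read the connectivity off the board. C7 is the ketone carbon. It carries O9, and it is held on one side by C6, the methylene next to it, and on the other side by C2, the carbon of the amide group. C4 is the next carbon along the chain, and it carries H4. If C7 is cut loose on both sides, it leaves with O9 as carbon monoxide, and C7-O9 rises to a triple bond. H4 goes from C4 over to C2, and that gives formamide. C4 and C6 stay joined, and C6-C4 rises to a double bond, which is propene. Walk round the atoms that take part: H4, C4, C6, C7, C2 and back to H4. That is a ring of five atoms at the transition state, with O9 outside the ring, attached to C7.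

So we have four bonds made or broken in a single molecule, and several things are open. Does all this happen in one go or in several stages? Where on the path does the transition state lie? How far have the four bonds come there? And how high is the barrier?

Two conventions go on the board at this point: by bond order is meant the Wiberg bond order in the IAO basis, and barriers are counted from the minimum at the reactant end of the path; unless something else is named they are given in electronic energy, in the gas phase, at B3LYP-D3(BJ)/def2-SVP.

On the course of the path, the path has a single stage. On the place of the saddle point, the transition state lies at 52% of the stretch of the path in which the bonds change.

Let us stop just short of that and look at H4 between its two carbons, and at C7 between its two neighbours: at 51% of the stretch of the path in which the bonds change the electronic energy at B3LYP-D3(BJ)/def2-SVP in the gas phase is 79.3 kcal/mol above the minimum at the reactant end of the path, with C2-H4 at 1.27 Å (bond order 0.57), C2-C7 at 2.15 Å (0.30), C4-H4 at 1.49 Å (0.33), C6-C7 at 1.85 Å (0.59).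

How do the changes stand against each other at the saddle point itself? For the two bonds at C2 the calculation finds that C2-C7 and C2-H4 are about equally far along at the transition state. For the bond that gives up the hydrogen, at the transition state, C4-H4 and C2-C7 are about equally far along. As for the character of the saddle point, judged by how far the bond changes have come, the transition state is late.

Now the height. The top of the path is a 79.4 kcal/mol barrier in electronic energy above the minimum at the reactant end of the path at B3LYP-D3(BJ)/def2-SVP in the gas phase. On the same geometries, the second method gives an 83.9 kcal/mol barrier in electronic energy above the minimum at the reactant end of the path at ωB97M-V/def2-TZVP//B3LYP-D3(BJ)/def2-SVP in the gas phase.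

What is left to look at is the product end. There we want to know how the three fragments stand to one another, whether H4 has settled on C2, and what still links C7 to C6 and to C2: at 98% of the stretch of the path in which the bonds change the electronic energy at B3LYP-D3(BJ)/def2-SVP in the gas phase is 54.5 kcal/mol above the minimum at the reactant end of the path, with C2-H4 at 1.11 Å (bond order 0.86), C2-C7 at 2.47 Å (0.05), C4-H4 at 1.99 Å (0.03), C6-C7 at 2.40 Å (0.10).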